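`CC(C)c1cccc[n:2]1.C[CH2:8][Br:6]`

The ring carbon next to N2 bears an isopropyl group, and C8 carries a methyl group and Br6, as drawn in `CC(C)c1cccc[n:2]1.C[CH2:8][Br:6]>>CC(C)c1cccc[n+:2]1[CH2:8]C.[Br-:6]`. On the left of the arrow N2 has its two ring neighbours and nothing else. On the right it holds the ethyl group and a positive formal charge, while Br6 stands alone as bromide with a negative formal charge. The list of changes is short: N2-C8 forms and C8-Br6 breaks. The step drawn here, read from left to right, is a Menshutkin-type alkylation of an azine at nitrogen by an alkyl halide.

A drawing shows neither the height of the pass nor the order of the two bond changes. The forecaster reasoned that C8-Br6 would change earlier than N2-C8, because bromide would carry the growing negative charge. The lone pair on N2 was thought to engage only gradually. The forecaster reasoned that the isopropyl group would delay bonding at N2, so it expected a late transition state. The forecaster pictured one continuous stage along the whole path. The forecaster argued that the same group would add to the barrier of a plain alkylation at a ring nitrogen.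

Each of these claims needs testing, and a test needs its terms stated. Unless something else is named, an energy here is an electronic energy at B3LYP-D3(BJ)/ma-def2-SVP (with p functions on hydrogen) in a conductor-like polarizable continuum model of acetonitrile, and a barrier is counted from the complex of the two partners; the geometries were optimised in that medium too. Bond orders are Wiberg bond orders in the IAO basis and charges are IAO charges.

Where does the transition state lie? The transition state lies at 43% of the stretch of the path in which the bonds change. The blind forecast that the transition state would be late does not hold: the two forming and breaking bonds have made 40% of their change in bond order at the transition state, on average: by that measure (under 40% early, over 60% late) it is central; where it lies on the way, in per cent of the stretch, is another measure.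

How high is the pass? The calculation arrives at a barrier in electronic energy above the complex of the two partners at ωB97M-V/def2-TZVP//B3LYP-D3(BJ)/ma-def2-SVP (with p functions on hydrogen) in a conductor-like polarizable continuum model of acetonitrile that comes to 20.6 kcal/mol. Beside that figure stands a barrier in electronic energy above the complex of the two partners at B3LYP-D3(BJ)/ma-def2-SVP (with p functions on hydrogen) in a conductor-like polarizable continuum model of acetonitrile that comes to 15.6 kcal/mol. The blind forecast of 25.0 kcal/mol for the barrier in electronic energy above the complex of the two partners at B3LYP-D3(BJ)/ma-def2-SVP (with p functions on hydrogen) in a conductor-like polarizable continuum model of acetonitrile came out 9.4 kcal/mol too high.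

Now to the atoms themselves. How long are N2-C8 and C8-Br6 at the midpoint of the stretch? 50% into the stretch of the path in which the bonds change, the electronic energy at B3LYP-D3(BJ)/ma-def2-SVP (with p functions on hydrogen) in a conductor-like polarizable continuum model of acetonitrile stands at 15.2 kcal/mol above the complex of the two partners; N2-C8 is 2.17 Å long (bond order 0.37), C8-Br6 is 2.58 Å long (0.38).

Do the two bonds move as one, or does one run ahead? The blind forecast that C8-Br6 would change before N2-C8 along the path holds: along the path N2-C8 lags behind C8-Br6. Look at each bond on its own: C8-Br6 reaches half of its change at 42% of the stretch of the path in which the bonds change, and N2-C8 reaches half of its change at 58% of that stretch. On the shape of the whole path, the blind forecast that the path would run in one stage holds: the path runs in one stage.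

What is left of C8-Br6 towards the close of the stretch? 97% into the stretch of the path in which the bonds change, the electronic energy at B3LYP-D3(BJ)/ma-def2-SVP (with p functions on hydrogen) in a conductor-like polarizable continuum model of acetonitrile stands at 7.7 kcal/mol below the complex of the two partners; N2-C8 is 1.65 Å long (bond order 0.85), C8-Br6 is 3.03 Å long (0.04).

The point at 97% of that stretch is not the path's end: its energy stands 15.5 kcal/mol above the minimum at the product end of the path. The calculation gives a reaction energy of -23.2 kcal/mol in electronic energy between the minima at the two ends of the path at B3LYP-D3(BJ)/ma-def2-SVP (with p functions on hydrogen) in a conductor-like polarizable continuum model of acetonitrile.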